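Which bonds have to be broken and made, by atom label, in `C[C@H:9]1[C:8](=[O:7])[CH2:3][CH:2]=[C:4]1c1cccc(C#N)c1>>C/[CH:9]=[C:4](/c1cccc(C#N)c1)[CH:2]=[CH2:3].[C-:8]#[O+:7]`?

As drawn, from left to right, this step is a cheletropic loss of carbon monoxide from a cyclic ketone to a diene.

C9-C8 and C3-C8 have to be broken, and these two bonds are the ones that tie C8 into the ring. No new bond joins two atoms that were apart on the left. C9-C4 rises to a double bond, C2-C3 rises to a double bond, and C4-C2 drops to a single bond. C8-O7 is a double bond in the ketone and a triple bond in the carbon monoxide.

The reactant `C[C@H:9]1[C:8](=[O:7])[CH2:3][CH:2]=[C:4]1c1cccc(C#N)c1` is a cyclic ketone with a five-membered ring made up of C8, C3, C2, C4 and C9. Its carbonyl carbon C8 stands between C9 and C3. C3 is a methylene group of the ring. C9 carries a methyl group and one hydrogen, and it is drawn as a stereocentre. C4 carries a benzene ring with a cyano group meta to the point of attachment.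

The diene `[CH2:3]=[CH:2]/[C:4](=[CH:9]\C)c1cccc(C#N)c1` is an open chain of four carbons, C3, C2, C4 and C9, with C3 as a methylene end. C9 is no stereocentre here, and the double bond C9-C4 is drawn with the methyl group and the benzene ring on opposite sides. The second product `[C-:8]#[O+:7]` is carbon monoxide, drawn with a formal negative charge on C8 and a formal positive charge on O7.

Throughout this class one molecule becomes two; the level is B3LYP-D3(BJ)/def2-SVP in the gas phase, for geometries and harmonic frequencies too; both reaction energies are taken between the separate, relaxed molecules of the two sides, the reactant side's energy being taken off the product side's. A correction of -4.2 kcal/mol leads from this step's reaction energy of 31.1 kcal/mol in electronic energy to 26.9 kcal/mol with zero-point energy. Every vibration keeps some energy even at absolute zero, its zero-point energy; one molecule ends as two, so some vibrations have turned into free motion, and the product side holds less zero-point energy. Whatever the class, over 8,144 computed steps in which one molecule becomes two, the largest with 24 non-hydrogen atoms, the corrections have their median at -3.8 kcal/mol; -5.0 kcal/mol to -2.4 kcal/mol holds four in five; a step of an unknown class can go by this: take 3.8 kcal/mol off its electronic reaction energy, give or take 1.4 kcal/mol. The 454 steps counted for this class have their median correction at -4.1 kcal/mol, and four in five of the corrections lie between -4.3 kcal/mol and -3.8 kcal/mol; the step told here stands inside that range. On a further step of the class the estimate of the reaction energy with zero-point energy is its electronic reaction energy less 4.1 kcal/mol, give or take 0.3 kcal/mol (how far that range reaches from its median); what the margin covers is the correction's spread, not the error of a reaction energy. Worked on this step, the rule by the count of molecules gives 27.3 kcal/mol; computed: 26.9 kcal/mol; 0.4 kcal/mol apart, inside the count's margin of 1.4 kcal/mol. Worked with the class's median, 31.1 kcal/mol less 4.1 kcal/mol comes to 27.0 kcal/mol, 0.1 kcal/mol from the computed 26.9 kcal/mol, inside the class's margin of 0.3 kcal/mol; here the class's rule comes nearer. B3LYP-D3(BJ)/def2-SVP puts this step's electronic reaction energy too high: on the same geometries ωB97M-V/def2-TZVP gives +26.1 kcal/mol.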